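Which groups sit on the reacting atoms? In `C[Si](C)(C)C[N:5]=[N+:4]=[N-:3]` a chain of three nitrogens runs from N3, its bare end, through N4 to N5, and N5 bears the trimethylsilylmethyl group. In `O=C[CH:9]=[CH2:8]` the aldehyde group stands on C9, and C8 is a methylene end. The reaction as drawn is `C[Si](C)(C)C[N:5]=[N+:4]=[N-:3].O=C[CH:9]=[CH2:8]>>C[Si](C)(C)C[N:5]1[N:4]=[N:3][C@@H:9](C=O)[CH2:8]1`. N5-C8 and N3-C9 are the new bonds, so a ring of five atoms closes, with the aldehyde group on C9 and the trimethylsilylmethyl group on N5.

As drawn, from left to right, this step is a 1,3-dipolar cycloaddition of an azide to an alkene.

What should one expect from these structures alone? The forecaster reasoned that the aldehyde would lower the alkene's empty orbital and make it a good partner for the azide. The forecaster reasoned that the silylmethyl group would raise the azide's filled orbital somewhat. It thought that bending the azide would still cost energy. It also argued that the s-cis path should keep the conjugation of the aldehyde intact. For the overall step, the forecaster reasoned that two new sigma bonds should outweigh the loss of one carbon-carbon pi bond and one nitrogen-nitrogen pi bond.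

How high is the climb? Unless something else is named, an energy here is an electronic energy at ωB97M-V/def2-TZVP on geometries from B3LYP-D3(BJ)/def2-SVP in the gas phase and a barrier is counted from the separated molecules. For the saddle point of this step, the calculation finds a barrier that comes to 13.0 kcal/mol in electronic energy above the separated molecules at ωB97M-V/def2-TZVP//B3LYP-D3(BJ)/def2-SVP in the gas phase. The blind forecast of 18.0 kcal/mol for the barrier in electronic energy above the separated molecules at ωB97M-V/def2-TZVP//B3LYP-D3(BJ)/def2-SVP in the gas phase was 5.0 kcal/mol too high.

What happens to that figure when the kind of energy changes? Zero-point energy is the vibrational energy that a molecule keeps even in its lowest vibrational state. Counting it in brings a barrier that comes to 14.9 kcal/mol in electronic energy with zero-point energy above the separated molecules at ωB97M-V/def2-TZVP//B3LYP-D3(BJ)/def2-SVP in the gas phase. Next along the line comes a barrier that comes to 14.0 kcal/mol in enthalpy above the separated molecules at ωB97M-V/def2-TZVP//B3LYP-D3(BJ)/def2-SVP in the gas phase. The step to free energy yields a barrier that comes to 28.6 kcal/mol in free energy (harmonic, 1 atm) above the separated molecules at ωB97M-V/def2-TZVP//B3LYP-D3(BJ)/def2-SVP in the gas phase. The treatment of low modes then gives a barrier that comes to 28.7 kcal/mol in free energy (low modes after Grimme, 1 atm) above the separated molecules at ωB97M-V/def2-TZVP//B3LYP-D3(BJ)/def2-SVP in the gas phase. With the change of standard state come a barrier that comes to 26.7 kcal/mol in free energy (harmonic, 1 M) above the separated molecules at ωB97M-V/def2-TZVP//B3LYP-D3(BJ)/def2-SVP in the gas phase and a barrier that comes to 26.8 kcal/mol in free energy (low modes after Grimme, 1 M) above the separated molecules at ωB97M-V/def2-TZVP//B3LYP-D3(BJ)/def2-SVP in the gas phase.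

What do other levels make of the same geometries? On the geometries optimised at B3LYP-D3(BJ)/def2-SVP, the saddle point's and those of the minima on both sides, the barrier in electronic energy above the separated molecules in the gas phase comes to 5.4 kcal/mol at B3LYP-D3(BJ)/def2-SVP, 11.8 kcal/mol at M06-2X/6-311+G(d,p), 14.9 kcal/mol at M06-2X/def2-TZVP and 13.0 kcal/mol at ωB97M-V/def2-TZVP. Set against the geometry's own level, from B3LYP-D3(BJ)/def2-SVP to M06-2X/6-311+G(d,p)//B3LYP-D3(BJ)/def2-SVP the barrier, counted from the separated molecules, rises by 6.4 kcal/mol; both barriers are in electronic energy in the gas phase. In the same way, from B3LYP-D3(BJ)/def2-SVP to M06-2X/def2-TZVP//B3LYP-D3(BJ)/def2-SVP the barrier, counted from the separated molecules, rises by 9.5 kcal/mol; both barriers are in electronic energy in the gas phase.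

Where does the step lead? The path ends with a -24.0 kcal/mol reaction energy in electronic energy between the minima at the two ends of the path at ωB97M-V/def2-TZVP//B3LYP-D3(BJ)/def2-SVP in the gas phase. The geometry's own level gives a -19.1 kcal/mol reaction energy in electronic energy between the minima at the two ends of the path at B3LYP-D3(BJ)/def2-SVP in the gas phase. The two sides show a -30.0 kcal/mol reaction energy in electronic energy between the separate, relaxed molecules of the two sides at ωB97M-V/def2-TZVP//B3LYP-D3(BJ)/def2-SVP in the gas phase. As to the reaction energy, the blind forecast of -32.0 kcal/mol for the reaction energy in electronic energy between the separate, relaxed molecules of the two sides at ωB97M-V/def2-TZVP//B3LYP-D3(BJ)/def2-SVP in the gas phase was 2.0 kcal/mol too low, which counts as a hit.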